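The forecaster thought first about which end of one molecule would meet which end of the other. I write the drawing down: `O=C1CC[N+:6](=[CH2:5])[N-:7]1.C[C:8]#[C:1]c1cccc(F)c1>>C[C:8]1=[C:1](c2cccc(F)c2)[N:7]2C(=O)CC[N:6]2[CH2:5]1`. As drawn, from left to right, this step is a 1,3-dipolar cycloaddition of an azomethine imine to an alkyne. Partner A is `[CH2:5]=[N+:6]1CCC(=O)[N-:7]1`, which bears C5, N6 and N7, and partner B is `C[C:8]#[C:1]c1cccc(F)c1`, which bears C1 and C8.

I read the structures. Partner A has a five-membered ring. N6 and N7 are neighbours in it. C5 is the methylene end on N6. N6 bears the formal plus charge, and N7 bears the formal minus charge beside the carbonyl carbon. In partner B, C1 carries the fluorophenyl ring and C8 carries the methyl group. C5-C8 and N7-C1 form. C5-N6 drops to a single bond. C8-C1 drops to a double bond.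

Now the forecaster's reasoning, one step at a time. The forecaster expected overlap at the carbon end to run slightly ahead. It reasoned that C5-C8 would be the shorter forming bond at the transition state. It expected N7-C1 to be the longer one, since nitrogen-carbon bonds should form with greater lateness. It thought the acyl group on N7 would damp the donor power of that nitrogen. It guessed a length for each bond.

Next the height. The forecaster reasoned that an internal alkyne would pay in distortion as it bends toward the transition state. It expected the fluorophenyl group to lower the alkyne orbitals only mildly. From that it guessed a barrier above the complex of the two partners.

Then the look of the transition state. The forecaster pictured both forming distances beyond bonding values. It reasoned that the energy released by two new sigma bonds would keep the transition state from being late. It concluded that the transition state would lie near the middle of the path.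

I turn to the calculation. The saddle point has a single imaginary frequency of 355i cm-1.

I take the carbon end. The optimised structure has a C5-C8 distance of 2.11 Å at the transition state. The forecast of 2.22 Å for C5-C8 was 0.11 Å too long, which counts as a hit.

Then the nitrogen end. The same structure has an N7-C1 distance of 2.49 Å. The forecast of 2.40 Å for N7-C1 was 0.09 Å too short, which counts as a hit.

Where do these two bonds finish? The path closes with a C5-C8 distance of 1.52 Å at the product end of the path and an N7-C1 distance of 1.41 Å.

I need a measure for the bonds. Charges are IAO charges and bond orders are Wiberg bond orders in the IAO basis, at B3LYP-D3(BJ)/def2-SVP. The saddle point carries a C5-C8 bond order of 0.37 at the transition state and an N7-C1 bond order of 0.19. The two multiple bonds of the partners show a C5-N6 bond order of 1.37 and a C8-C1 bond order of 2.38.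

How far have the new bonds come? C5-C8 has made 37% of its change in bond order, and N7-C1 has made 18% of its change in bond order. The two forming bonds have made 27% of their change in bond order on average. The blind forecast that the transition state would be central does not hold: the transition state is early.

I look at the pair of new bonds. At the transition state, C5-C8 is further along than N7-C1. The saddle point has a synchronicity of 0.65 at the transition state. I follow the motion across it. Of the stretching of the two forming bonds in the imaginary mode, C5-C8 makes up 85%. I check the course of the path. Along the path the bonds change in one stage.

Now the frontier orbitals. The gap from the HOMO of partner A to the LUMO of partner B at B3LYP-D3(BJ)/def2-SVP, 5.1 eV, is larger than the gap from the HOMO of partner B to the LUMO of partner A at B3LYP-D3(BJ)/def2-SVP, 4.7 eV.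

Now the cost. What follows is electronic energy with zero-point energy at ωB97M-V/def2-TZVP on geometries from B3LYP-D3(BJ)/def2-SVP in the gas phase, with each barrier counted from the complex of the two partners, wherever nothing else is named. What does it take to reach this shape? The electronic distortion energy of partner A at B3LYP-D3(BJ)/def2-SVP in the gas phase, 11.4 kcal/mol, and that of partner B, 12.1 kcal/mol, are about the same. Then I bring in the interaction between the two. The 11.4 kcal/mol of electronic energy to distort partner A, the 12.1 kcal/mol of electronic energy to distort partner B and the electronic interaction energy of -17.4 kcal/mol between them add up to the barrier of 6.1 kcal/mol in electronic energy above the separated molecules at B3LYP-D3(BJ)/def2-SVP in the gas phase.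

Where does the step finish? The calculation assigns it a -44.0 kcal/mol reaction energy at ωB97M-V/def2-TZVP//B3LYP-D3(BJ)/def2-SVP in the gas phase, in electronic energy with zero-point energy, between the minima at the two ends of the path.

One question remains: how high is the climb from the complex? My last number is a 20.6 kcal/mol barrier at ωB97M-V/def2-TZVP//B3LYP-D3(BJ)/def2-SVP in the gas phase, in electronic energy with zero-point energy, above the complex of the two partners. The blind forecast of 17.0 kcal/mol for the barrier in electronic energy with zero-point energy above the complex of the two partners at ωB97M-V/def2-TZVP//B3LYP-D3(BJ)/def2-SVP in the gas phase was 3.6 kcal/mol too low.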